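Question: for the cycloaddition `C[C:1](C)=[N+:2]=[N-:8].C[C:5](C=O)=[CH2:9]>>C[C:1]1(C)[N:2]=[N:8][C@:5](C)(C=O)[CH2:9]1`, what do the structures alone lead one to expect for the barrier and the transition state, and what does the calculation find?

On seeing the structures, the forecaster thought of a dipole meeting an alkene that carries an aldehyde group. The forecaster reasoned that the diazo carbon with its two methyl groups should be the nucleophilic end of the dipole. It reasoned that the terminal methylene of the enal should be the electrophilic end, so that the carbon-carbon contact would be the tighter of the two at the saddle point. The carbon that becomes quaternary was expected to keep the nitrogen at a greater distance, since its methyl group should add a cost to that bond. The forecaster argued that the aldehyde group would bring the acceptor orbital of the alkene down, and that the two methyl groups would push the donor orbital of the dipole up. From this good match of orbitals the forecaster concluded that the barrier should stay moderate. It expected the transition state to come early, and it expected both new bonds to be still long there.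

Now the structures as drawn, and then the calculation. In the naming used from here on, partner A is `C[C:1](C)=[N+:2]=[N-:8]`, which bears C1, N2 and N8, and partner B is `[CH2:9]=[C:5](C)C=O`, which bears C5 and C9. The product `C[C:1]1(C)[CH2:9][C@@:5](C)(C=O)[N:8]=[N:2]1` holds a five-membered ring. Two bonds are needed to make it: C1-C9 forms between the two carbon ends, and N8-C5 forms between the terminal nitrogen and the substituted alkene carbon. In the transition state the aldehyde carbonyl group is s-cis to the reacting C5-C9 double bond.

The geometry comes before any energy. For the carbon-carbon contact the optimised saddle point has C1-C9 at 2.18 Å at the transition state, to be set beside C1-C9 at 1.55 Å at the product end of the path. The blind forecast of 2.20 Å for C1-C9 at the transition state came out 0.02 Å too long, which counts as a hit. The nitrogen-carbon contact is the next to ask about. Here the calculation finds N8-C5 at 2.50 Å, and in the finished ring N8-C5 at 1.52 Å at the product end of the path. On this second distance, the blind forecast of 2.65 Å for N8-C5 at the transition state came out 0.15 Å too long, which counts as a hit.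

How far have the two bonds come at that point? A word on the measure is needed: by bond order is meant the Wiberg bond order in the IAO basis, by charge the IAO charge, at B3LYP-D3(BJ)/def2-SVP. By that measure C1-C9 has made 37% of its change in bond order at the transition state, while N8-C5 has made 18% of its change in bond order. Put into one figure, on average the two forming bonds stand at 27% of their change in bond order. As to where the saddle point lies on the path, the blind forecast that the transition state would be early holds: the transition state is early.

The frontier orbitals of the two molecules can be looked at as well. In the computed orbital energies, the gap from the HOMO of partner B to the LUMO of partner A at B3LYP-D3(BJ)/def2-SVP, 6.1 eV, is larger than the gap from the HOMO of partner A to the LUMO of partner B at B3LYP-D3(BJ)/def2-SVP, 3.5 eV.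

What remains is the height of the climb. The convention for the energies is this: barriers are counted from the separated molecules; unless something else is named they are given in electronic energy, in the gas phase, at ωB97M-V/def2-TZVP//B3LYP-D3(BJ)/def2-SVP. The cost of bringing the two molecules into the shape of the saddle point can be split into its parts: the 13.1 kcal/mol of electronic energy to distort partner A, the 9.6 kcal/mol of electronic energy to distort partner B and the electronic interaction energy of -19.7 kcal/mol between them add up to the barrier of 3.0 kcal/mol in electronic energy above the separated molecules at B3LYP-D3(BJ)/def2-SVP in the gas phase. The ring closure as a whole comes with a reaction energy of -39.9 kcal/mol in electronic energy between the separate, relaxed molecules of the two sides at ωB97M-V/def2-TZVP//B3LYP-D3(BJ)/def2-SVP in the gas phase. For the climb itself the calculation arrives at a 6.9 kcal/mol barrier in electronic energy above the separated molecules at ωB97M-V/def2-TZVP//B3LYP-D3(BJ)/def2-SVP in the gas phase. Against that number, the blind forecast of 10.0 kcal/mol for the barrier in electronic energy above the separated molecules at ωB97M-V/def2-TZVP//B3LYP-D3(BJ)/def2-SVP in the gas phase came out 3.1 kcal/mol too high.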